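`C[CH2:5][OH:8].C[C:4](C)=[N:2]c1ccc(Br)cc1>>C[CH:5]=[O:8].C[CH:4](C)[NH:2]c1ccc(Br)cc1`

`C[CH2:5][OH:8].C[C:4](C)=[N:2]c1c(F)c(F)c(F)c(F)c1F>>C[CH:5]=[O:8].C[CH:4](C)[NH:2]c1c(F)c(F)c(F)c(F)c1F`

The two reactions drawn here belong to one class: read from left to right, each is an uncatalysed transfer of two hydrogens from an alcohol to an imine.

The single change between the two structures is the ring on N2: the 4-bromophenyl member carries a 4-bromophenyl group on that nitrogen, the pentafluorophenyl member a pentafluorophenyl group. In the 4-bromophenyl group a bromine stands on the ring carbon opposite the one bonded to N2. In the pentafluorophenyl group all five remaining ring carbons bear fluorine, two of them right next to the carbon bonded to N2. Everything else is drawn alike. In each member the alcohol is ethanol, with H5 on C5 and H8 on O8, and its partner is an imine of acetone, with two methyl groups on C4 and a double bond from C4 to N2. Two bonds form, H5-C4 and H8-N2, and two break, H5-C5 and O8-H8. C5-O8 rises to a double bond and C4-N2 drops to a single bond. The varied ring is bonded directly to N2, an atom that gains a bond, and N2 stands between the ring and C4. The products are acetaldehyde, the same in each member, and a secondary amine in which N2 bears the former H8, the ring and C4, with C4 now holding the former H5 and its two methyl groups.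

The numbers compared are electronic energies in the gas phase; both levels use one set of geometries, optimised at B3LYP-D3(BJ)/def2-SVP; a gap is called only where it is larger than 1.0 kcal/mol; both members' barriers are counted from the separated molecules.

The 4-bromophenyl member comes to a barrier of 25.5 kcal/mol at B3LYP/def2-SVP, the pentafluorophenyl member to one of 28.7 kcal/mol; the gap is 3.2 kcal/mol, and the lower barrier is the 4-bromophenyl member's.

At B3LYP-D3(BJ)/def2-SVP the barrier is 17.6 kcal/mol for the 4-bromophenyl member and 21.2 kcal/mol for the pentafluorophenyl member; between the two lies a gap of 3.6 kcal/mol, the 4-bromophenyl member being the lower.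

The change from B3LYP/def2-SVP to B3LYP-D3(BJ)/def2-SVP moves the 4-bromophenyl member's barrier by -7.9 kcal/mol and the pentafluorophenyl member's by -7.5 kcal/mol; with its sign, as the pentafluorophenyl member's barrier less the 4-bromophenyl member's, the gap reads +3.2 kcal/mol and then +3.6 kcal/mol: a move of 0.4 kcal/mol.

Among 192 counted pairs that 189 reactions of the class form, by size, the median move is 6.5 kcal/mol for a barrier and 0.3 kcal/mol for a gap, and eight gaps of ten move by 0.9 kcal/mol or less; of the 99 pairs with a called gap at B3LYP/def2-SVP the order is the same at B3LYP-D3(BJ)/def2-SVP for 89, the other way round for none and too close to call for 10; the class's count takes in this pair too.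

Where a further pair of the class comes in, the gap at B3LYP-D3(BJ)/def2-SVP is usually found within 0.9 kcal/mol of the gap at B3LYP/def2-SVP; the barriers themselves move at least twice as far: 6.5 kcal/mol in the median against 0.3 kcal/mol; how true either level is lies outside these numbers.

For this pair the gap's move is 0.4 kcal/mol: within the 0.9 kcal/mol that covers eight cases of ten; the pair's order holds: the 4-bromophenyl member has the lower barrier at B3LYP/def2-SVP and at B3LYP-D3(BJ)/def2-SVP.

How often such an estimate holds was counted on some computed cases of the class; for further cases it may hold less often.

The barriers are better taken from ωB97M-V/def2-TZVP, which on the same geometries gives 29.1 kcal/mol for the 4-bromophenyl member and 32.6 kcal/mol for the pentafluorophenyl member.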